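The question: how do the ketene `O=[C:3]=[CH:9]Br` and the aldehyde `[O:1]=[CH:8]CC(F)F` combine to give the four-membered lactone `O=C1O[C@@H](CC(F)F)[C@@H]1Br`, and what does the path between them look like?

Two bonds have to be made, C9-C8 and C3-O1. No bond has to be broken outright. C9-C3 drops to a single bond, and C8-O1 drops to a single bond. With labels on the reacting atoms, the reaction reads `O=[C:3]=[CH:9]Br.FC(F)C[CH:8]=[O:1]>>O=[C:3]1[C@@H:9](Br)[C@H:8](CC(F)F)[O:1]1`.

The labels can be read off the drawn structures. In the ketene, C3 is the central carbon, bonded to the outer oxygen and to C9, and C9 carries the bromine and one hydrogen. In the aldehyde, C8 is the carbonyl carbon and O1 its oxygen, and C8 carries a chain of one methylene group ending in a carbon with two fluorines. Each molecule gives two atoms to the new ring: C3 and C9 come from the ketene, C8 and O1 from the aldehyde. The outer oxygen on C3, the bromine on C9 and the chain on C8 stay where they are, and none of their bonds is on the list of those that change. In the product, C9 and C8 are both stereocentres.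

That leaves three things open. Where on the path does the transition state lie? How high is it? Do the bonds change together or one after the other?

Two conventions are needed for the answer. The level is B3LYP-D3(BJ)/def2-SVP in the gas phase and the energies are given in electronic energy, unless something else is named; a barrier is counted from the complex of the two partners. The bond orders are of Wiberg's kind, in the IAO basis.

Following the path from the reactant end, the atoms to watch are those that have to be joined, C9 with C8 and C3 with O1. At 26% of the stretch of the path in which the bonds change the electronic energy at B3LYP-D3(BJ)/def2-SVP in the gas phase is 18.2 kcal/mol above the complex of the two partners, with C9-C8 at 2.44 Å (bond order 0.19), C3-O1 at 1.83 Å (0.36).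

Next comes the transition state itself. The transition state lies at 32% of the stretch of the path in which the bonds change, and judged by how far the bond changes have come, the transition state is early. The climb to it comes out as a 19.0 kcal/mol barrier in electronic energy above the complex of the two partners at B3LYP-D3(BJ)/def2-SVP in the gas phase, beside a 22.5 kcal/mol barrier in electronic energy above the complex of the two partners at ωB97M-V/def2-TZVP//B3LYP-D3(BJ)/def2-SVP in the gas phase.

Now the two new bonds, each taken on its own. C9-C8 is half changed at 43% of the stretch of the path in which the bonds change, and C3-O1 is half changed at 33% of that stretch. As for the course of the whole change, the path runs in one stage.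

At the product end of the stretch, what remains to look at is how close the atoms of the new ring stand. At 75% of the stretch of the path in which the bonds change the electronic energy at B3LYP-D3(BJ)/def2-SVP in the gas phase is 1.5 kcal/mol below the complex of the two partners, with C9-C8 at 1.75 Å (bond order 0.87), C3-O1 at 1.40 Å (0.93).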